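I start from the drawing, `CCO[C@H:8]([CH:2]=[CH2:3])[O:9][C:7](N(C)C)=[CH2:6]`. C8 carries an ethoxy group, a hydrogen, the vinyl group made of C2 and C3, and O9. O9 is bonded on its other side to C7. C7 carries a dimethylamino group and is doubly bonded to the methylene end C6. C3 is a methylene end as well. I count along the chain: C3, C2, C8, O9, C7, C6. That is six atoms with a double bond at each end and an oxygen in the middle.

Now the product, `CCO/[CH:8]=[CH:2]/[CH2:3][CH2:6][C:7](N(C)C)=[O:9]`. C6-C3 forms, joining the two methylene ends. O9-C8 breaks. C7-O9 rises to a double bond, which turns C7 with its dimethylamino group into an amide carbon. C8-C2 rises to a double bond, and the ethoxy group now sits on an alkene carbon. C6-C7 drops to a single bond. C2-C3 drops to a single bond. One bond forms, one breaks, four change order. I commit to that bookkeeping.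

At the saddle point the reacting atoms form a ring of six atoms, and its shape is a boat. The saddle point and the minima on both sides were optimised at B3LYP-D3(BJ)/def2-SVP. The two remaining levels are single points on those geometries.

What do I want to know? How high is the barrier at the level of the geometries? What does each of the two remaining levels give for it? What does each give for the reaction energy? By how much does each one shift the barrier?

I fix the convention before any energy: barriers are counted from the reactant at its lowest located minimum; unless something else is named they are given in electronic energy, in the gas phase, at B3LYP-D3(BJ)/def2-SVP.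

The barriers go in one line: with the saddle point and the minima on both sides kept as optimised at B3LYP-D3(BJ)/def2-SVP, the barrier in electronic energy above the reactant at its lowest located minimum in the gas phase comes to 16.2 kcal/mol at B3LYP-D3(BJ)/def2-SVP, 15.6 kcal/mol at B3LYP-D3(BJ)/6-31G(d) and 15.6 kcal/mol at B3LYP-D3(BJ)/def2-TZVP.

Next the reaction energies, one level at a time. The level of the geometries yields a reaction energy in electronic energy between the separate, relaxed molecules of the two sides at B3LYP-D3(BJ)/def2-SVP in the gas phase that comes to -34.8 kcal/mol. The second level returns a reaction energy in electronic energy between the separate, relaxed molecules of the two sides at B3LYP-D3(BJ)/6-31G(d)//B3LYP-D3(BJ)/def2-SVP in the gas phase that comes to -35.5 kcal/mol. From the third level comes a reaction energy in electronic energy between the separate, relaxed molecules of the two sides at B3LYP-D3(BJ)/def2-TZVP//B3LYP-D3(BJ)/def2-SVP in the gas phase that comes to -33.7 kcal/mol.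

Now the shifts of the barrier, in the same order of levels. For the second level, in electronic energy in the gas phase, the change from B3LYP-D3(BJ)/def2-SVP to B3LYP-D3(BJ)/6-31G(d)//B3LYP-D3(BJ)/def2-SVP moves the barrier, counted from the reactant at its lowest located minimum, by 0.7 kcal/mol, which counts as about the same. For the third level, in electronic energy in the gas phase, the change from B3LYP-D3(BJ)/def2-SVP to B3LYP-D3(BJ)/def2-TZVP//B3LYP-D3(BJ)/def2-SVP moves the barrier, counted from the reactant at its lowest located minimum, by 0.6 kcal/mol, which counts as about the same. Outside that comparison, ωB97M-V/def2-TZVP, which benchmarks usually find more accurate, gives this step a barrier of 23.5 kcal/mol on the same geometries.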